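Let us start from what is drawn. The reactant is `C=[C:4]([NH:3][NH:2]O)[CH3:8]`. C4 is an alkene carbon: it carries a terminal methylene group by a double bond, the methyl carbon C8, and the nitrogen N3. N3 bears one hydrogen and is joined to N2. N2 holds a hydroxyl group and the hydrogen H2. On the product side we have methane, `[CH4:8]`, and the fragment `C=[C-:4]/[NH+:3]=[N:2]\O`, drawn with a negative formal charge on C4 and a positive one on N3.

Now we read the changes off the two sides. The methyl group leaves its carbon, so C8-C4 breaks. The hydrogen leaves its nitrogen, so N2-H2 breaks. The two pieces meet, and C8-H2 forms as the new bond of methane. In the drawing N2-N3 rises to a double bond. Going round from H2 through N2, N3, C4 and C8 back to H2, we see that the reacting atoms form a ring of five at the saddle point.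

Before any energy goes on the board we fix the convention: energies are given in electronic energy at B3LYP-D3(BJ)/def2-SVP in the gas phase, unless something else is named, and a barrier is counted from the minimum at the reactant end of the path. The saddle point and the minima on both sides of it were optimised at that level, and every other level is a single point on those same geometries.

Two questions are open. How much does the barrier move when we leave the dispersion term out and keep everything else? And what happens when we go over to the other functional with its own basis set?

We take the shifts in that order. For the first change, in electronic energy in the gas phase, the change from B3LYP-D3(BJ)/def2-SVP to B3LYP/def2-SVP//B3LYP-D3(BJ)/def2-SVP moves the barrier, counted from the minimum at the reactant end of the path, by 0.1 kcal/mol, which counts as about the same. For the second change, in electronic energy in the gas phase, the change from B3LYP-D3(BJ)/def2-SVP to ωB97M-V/def2-TZVP//B3LYP-D3(BJ)/def2-SVP raises the barrier, counted from the minimum at the reactant end of the path, by 4.1 kcal/mol.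

With the shifts on the board, how high does the methyl group have to climb at each of the three levels? We write them side by side: on the geometries optimised at B3LYP-D3(BJ)/def2-SVP, the saddle point's and those of the minima on both sides, the barrier in electronic energy above the minimum at the reactant end of the path in the gas phase comes to 90.1 kcal/mol at B3LYP-D3(BJ)/def2-SVP, 90.0 kcal/mol at B3LYP/def2-SVP and 94.2 kcal/mol at ωB97M-V/def2-TZVP.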